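Bonds first: which ones have to be made, and which broken, among the labelled atoms of `N#CC[N:8]=[N+:7]=[N-:2].C[C:4]#[C:1]C#N>>C[c:4]1[n:8](CC#N)[n:7][n:2][c:1]1C#N`? As drawn, from left to right, this step is a 1,3-dipolar cycloaddition of an azide to an alkyne. Two bonds form, N8-C4 and N2-C1. None breaks outright in the drawing. Three bonds that already link these atoms stay in place as links, each drawn differently on the two sides: N8-N7, N7-N2 and C4-C1.

What are you looking at on the left? The first molecule is an azide, a chain of three nitrogens, N8, N7 and N2, joined as drawn by the two double bonds N8-N7 and N7-N2. N7 carries the formal positive charge and N2 the formal negative charge. N8 is the substituted end of the chain: it holds a methylene carbon, and that carbon carries a cyano group. N2 is the free end and bears nothing further. The second molecule is an alkyne with the triple bond C4-C1. What sits on its two carbons? C4 carries a methyl group and C1 carries a cyano group, so the two ends of the triple bond differ.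

Which end meets which? N8, with its cyanomethyl group, bonds to C4, the carbon with the methyl group, and N2 bonds to C1, the carbon with the cyano group. At the saddle point the reacting atoms form a ring of five atoms.

And what is new in the product? It has a ring of five atoms, three adjacent nitrogens and two carbons, and it carries no formal charges. N8 bears the cyanomethyl group as a ring atom, C4 bears the methyl group and C1 the cyano group.

Gas phase, electronic energies, barriers from the separated molecules; the geometries come from B3LYP-D3(BJ)/def2-SVP. From B3LYP/def2-SVP to B3LYP-D3(BJ)/def2-SVP this step's barrier goes from 22.1 kcal/mol to 15.6 kcal/mol: by -6.5 kcal/mol. The 131 steps of its class computed alike show -6.6 kcal/mol in the median for that change, eight of ten between -8.0 kcal/mol and -5.2 kcal/mol: this step lies inside that span. A next step of this class computed alike: its barrier at B3LYP/def2-SVP plus the class's median, give or take 1.4 kcal/mol, is what to expect at B3LYP-D3(BJ)/def2-SVP: it held in eight of ten or more of these steps. For this step the sum is 15.5 kcal/mol and the barrier at B3LYP-D3(BJ)/def2-SVP 15.6 kcal/mol: 0.1 kcal/mol apart, within the allowance; taken as it is, the barrier at B3LYP/def2-SVP misses that at B3LYP-D3(BJ)/def2-SVP by 6.5 kcal/mol; this step is one of the 131 steps counted.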